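A: Take the bonds in `n1(ncc([c:6]1)N(C[CH:7]=[CH2:2])C(=O)Cn1c2c(cc1)cccc2)C>>c1n(c2ccccc2c1)CC(=O)N1C[C@H:7]([c:6]2n(ncc12)C)[CH2:2]`. C7-C6 forms, C2-C7 turns into a single bond, and no bond breaks as drawn.

B: What sits on the reacting atoms?

A: C6 is a ring carbon with the unpaired electron. One neighbour is the nitrogen bearing the methyl group; the other is the ring carbon bearing the amide nitrogen. That amide nitrogen carries a methylene group joined to C7, and C2 is the terminal methylene. In the product, C2 holds the unpaired electron.

B: What happens here is an attack of an aryl radical on an allyl group that closes a five-membered ring.

A: So two questions are open. How far apart are C7 and C6 at the saddle point, and how much has C2-C7 stretched there?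

B: Begin with the double bond.

A: The calculation shows a C2-C7 separation of 1.32 Å at the path's start.

B: And the saddle point?

A: The optimised structure shows a C7-C6 separation of 2.24 Å at the saddle point, beside C2-C7 of length 1.35 Å at the transition state.

B: And once the ring is closed?

A: The ring holds C7-C6 at 1.51 Å at the product end of the path, with C2-C7 of length 1.48 Å at the end of the path.

B: How high is the barrier?

A: For the energies, gas-phase electronic energy is meant, counted from the starting minimum. Energies and coordinates were obtained with OrbMol v2, a neural network potential. Closing the ring costs a 5.1 kcal/mol barrier. The path began from a single initial conformer.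

B: And the balance of the step?

A: The step has a reaction energy of -27.9 kcal/mol, from one end of the path to the other. The potential approximates ωB97M-V with def2-TZVPD.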